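Student: When these two molecules join into a ring, where on the way does the energy peak, and what do the two new bonds look like there?

Tutor: Let us begin at the reactant end, with both molecules intact and lying side by side. One is `N#C[C:4]#[N+:7][O-:1]`. It carries a cyano group on C4, then the chain C4, N7, O1, with a formal positive charge on N7 and a formal negative charge on O1. The other is `O=C[C:9](Cl)=[CH2:3]`, an alkene whose C9 holds a chlorine atom and an aldehyde group, while C3 is a plain methylene end. The product is `N#C[C:4]1=[N:7][O:1][CH2:3][C@@:9]1(Cl)C=O`.

Compare the drawings. C4-C9 forms and O1-C3 forms, and these are the two new bonds. The triple bond C4-N7 drops to a double bond, and the double bond C9-C3 drops to a single bond. The reacting atoms O1, N7, C4, C9 and C3 make up a ring of five atoms, and at the saddle point the aldehyde's carbonyl group is s-cis to the reacting C9-C3 double bond. C9 ends up with four different neighbours: chlorine, the aldehyde group, C4 and C3.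

That leaves the open questions. How many stages does the path have? Where on it does the transition state lie? How far has each new bond come there? How high is the climb?

Two conventions are needed to talk about this. On the bonds, bond orders are Wiberg bond orders in the IAO basis. On the energies, barriers are counted from the complex of the two partners; unless something else is named they are given in electronic energy, in the gas phase, at B3LYP-D3(BJ)/def2-SVP.

As to the course of the reaction, the path runs in one stage. Now walk along it and watch the two gaps, the one between C4 and C9 and the one between O1 and C3. In the calculation, 25% into the stretch of the path in which the bonds change, the electronic energy at B3LYP-D3(BJ)/def2-SVP in the gas phase stands at 15.7 kcal/mol above the complex of the two partners; C4-C9 is 2.37 Å long (bond order 0.16), O1-C3 is 2.26 Å long (0.19).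

The next thing to look for is the top of the profile. According to the computed path, the transition state comes at 35% of the stretch of the path in which the bonds change. The climb to it comes out as a barrier of 16.9 kcal/mol in electronic energy above the complex of the two partners at B3LYP-D3(BJ)/def2-SVP in the gas phase. A second energy evaluation on the same geometry yields a barrier of 18.3 kcal/mol in electronic energy above the complex of the two partners at ωB97M-V/def2-TZVP//B3LYP-D3(BJ)/def2-SVP in the gas phase. With the bond orders as the yardstick, judged by how far the bond changes have come, the transition state is early.

You also asked about the two new bonds at that place. There, O1-C3 and C4-C9 are about equally far along at the transition state.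

Beyond the top, the question is where each bond passes the middle of its own change. In the computed bond orders, O1-C3 reaches half of its change at 50% of the stretch of the path in which the bonds change, and C4-C9 reaches half of its change at 52% of that stretch.

Finally, look at the ring on the product side of the path, with the same two distances in view. At that place the optimised path shows that 73% into the stretch of the path in which the bonds change, the electronic energy at B3LYP-D3(BJ)/def2-SVP in the gas phase stands at 1.9 kcal/mol below the complex of the two partners; C4-C9 is 1.82 Å long (bond order 0.74), O1-C3 is 1.83 Å long (0.69).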